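`CN1C[CH:5]2[C:7](O)=[N:9][C:6]12C`

One bond has to break here and three have to shift. C6-C5 breaks. C7-C5 rises to a double bond, C7-N9 drops to a single bond, and C6-N9 rises to a double bond. Written out, the step is `CN1C[CH:5]2[C:7](O)=[N:9][C:6]12C>>CN1C[CH:5]=[C:7](O)[N:9]=[C:6]1C`.

In the starting material `CN1C[CH:5]2[C:7](O)=[N:9][C:6]21C` the atoms C5, C7, N9 and C6 make up a ring of four, fused along one edge to a second four-membered ring, the one that holds the methylated nitrogen. C7 carries the hydroxyl group and C6 carries a methyl group. Cutting the shared edge merges the two rings into one, so the product `CC1=NC(O)=CCN1C` is a single six-membered ring with two double bonds in it. At the saddle point the reacting atoms form a ring of four atoms.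

As a bench chemist I read a barrier in a paper as one number. It always belongs to a method, though. How high is the climb for this ring opening, and how does the number move when the method changes? The saddle point and the minima on both sides of it were optimised at B3LYP-D3(BJ)/def2-SVP, and the other methods were then applied to those same structures. A word on conventions: what follows is electronic energy at B3LYP-D3(BJ)/def2-SVP in the gas phase wherever nothing else is named, with each barrier counted from the minimum at the reactant end of the path.

For the method that found the structures, the calculation gives a barrier of 18.6 kcal/mol in electronic energy above the minimum at the reactant end of the path at B3LYP-D3(BJ)/def2-SVP in the gas phase. The energy released along the way comes out as a -42.4 kcal/mol reaction energy in electronic energy between the minima at the two ends of the path at B3LYP-D3(BJ)/def2-SVP in the gas phase.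

What happens when the dispersion correction is left off and the basis set is kept? The calculation then gives a barrier of 18.7 kcal/mol in electronic energy above the minimum at the reactant end of the path at B3LYP/def2-SVP//B3LYP-D3(BJ)/def2-SVP in the gas phase. In the direct comparison, set against B3LYP-D3(BJ)/def2-SVP, B3LYP/def2-SVP//B3LYP-D3(BJ)/def2-SVP moves the barrier, counted from the minimum at the reactant end of the path, by 0.2 kcal/mol, which counts as about the same, both in electronic energy in the gas phase. The reaction energy is now a -42.0 kcal/mol reaction energy in electronic energy between the minima at the two ends of the path at B3LYP/def2-SVP//B3LYP-D3(BJ)/def2-SVP in the gas phase.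

Next come the two levels with the other basis set. For the first of them the calculation gives a barrier of 21.2 kcal/mol in electronic energy above the minimum at the reactant end of the path at M06-2X/def2-TZVP//B3LYP-D3(BJ)/def2-SVP in the gas phase, alongside a -39.2 kcal/mol reaction energy in electronic energy between the minima at the two ends of the path at M06-2X/def2-TZVP//B3LYP-D3(BJ)/def2-SVP in the gas phase. In the direct comparison, set against B3LYP-D3(BJ)/def2-SVP, M06-2X/def2-TZVP//B3LYP-D3(BJ)/def2-SVP raises the barrier, counted from the minimum at the reactant end of the path, by 2.6 kcal/mol, both in electronic energy in the gas phase.

For the second the calculation gives a barrier of 21.6 kcal/mol in electronic energy above the minimum at the reactant end of the path at ωB97M-V/def2-TZVP//B3LYP-D3(BJ)/def2-SVP in the gas phase, alongside a -35.9 kcal/mol reaction energy in electronic energy between the minima at the two ends of the path at ωB97M-V/def2-TZVP//B3LYP-D3(BJ)/def2-SVP in the gas phase. In the direct comparison, set against B3LYP-D3(BJ)/def2-SVP, ωB97M-V/def2-TZVP//B3LYP-D3(BJ)/def2-SVP raises the barrier, counted from the minimum at the reactant end of the path, by 3.0 kcal/mol, both in electronic energy in the gas phase.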